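Student: What happens in `C[C@H:3]1[CH:7]=[C:8](c2ccncc2)[CH2:4][C:5]1=[O:2]>>C/[CH:3]=[CH:7]\[C:8](c1ccncc1)=[CH2:4].[C-:5]#[O+:2]`, and how high is the barrier?

Tutor: Let us start with the left side, `C[C@H:3]1[CH:7]=[C:8](c2ccncc2)[CH2:4][C:5]1=[O:2]`. It is a ring of five carbons, in the order C3, C7, C8, C4, C5. C5 is the carbonyl carbon: O2 is joined to it by a double bond, and it has C3 on one side and C4 on the other. C3 carries a methyl group and one hydrogen, and it is the ring's one stereocentre. C4 is a methylene group. C7 carries one hydrogen and is joined by the ring's double bond to C8, and C8 carries the pyridyl group, bound through the ring carbon opposite the pyridine nitrogen. So both neighbours of the carbonyl carbon are saturated carbons, and each of them is bonded to one end of the carbon-carbon double bond.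

Now the right side: `C/[CH:3]=[CH:7]\[C:8](c1ccncc1)=[CH2:4]` and `[C-:5]#[O+:2]`. The second is carbon monoxide, made of C5 and O2 alone. The first is an open chain of C3, C7, C8 and C4, with the methyl group still on C3 and the pyridyl group still on C8. So C5 has lost both of its bonds to ring carbons: C3-C5 breaks and C4-C5 breaks, in the same step. The four remaining ring carbons rearrange their bonds: C3-C7 rises to a double bond, C8-C4 rises to a double bond, and C7-C8 drops to a single bond. C5-O2, double in the ketone, is triple in carbon monoxide. The diene is drawn with the methyl group and C8 on the same side of C3-C7, and C4 is now a methylene end.

Each number in a solvent rests on single points at the gas-phase geometries, in electronic energy at B3LYP-D3(BJ)/def2-SVP, and is set against the gas phase; the barrier is counted from the minimum at the reactant end of the path; up to 0.5 kcal/mol counts as about the same. The calculation finds a barrier of 57.8 kcal/mol in the gas phase. Both bonds that break end at C5, the carbonyl carbon. In the conductor-like model acetonitrile raises the barrier by 2.4 kcal/mol and toluene raises it by 1.3 kcal/mol. C3 carries the methyl group and C8 the pyridyl group. In SMD acetonitrile raises the barrier by 3.9 kcal/mol and toluene raises it by 2.7 kcal/mol. The two continuum models part most for acetonitrile: SMD gives a barrier 1.5 kcal/mol higher than the conductor-like model. C4 carries two hydrogens and stands between C8 and C5. By charge is meant the IAO charge. The labelled atoms are the ring carbons C3, C7, C8, C4 and C5 and the carbonyl oxygen O2; at them C3-C5 breaks, C4-C5 breaks, C3-C7 rises to a double bond, C8-C4 rises to a double bond, C7-C8 drops to a single bond, and C5-O2 becomes the triple bond of carbon monoxide. At the transition state the labelled atoms bear 0.39 e less charge, signs aside, than at the reactant end of the path. Take 100 steps computed alike whose labelled atoms bear over 0.10 e less charge, signs aside, at the transition state: acetonitrile in the conductor-like model lowers the barrier in 31 of them, leaves it about the same in 36 and raises it in 33; this step is among the 33 with the higher barrier; in SMD acetonitrile raises this step's barrier.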